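`O=c1o[cH:9][c:5](C(F)(F)F)[cH:4][cH:3]1.c1coc([C:6]#[CH:2])c1`

C3-C6 and C9-C2 are the two bonds to be made in `O=c1o[cH:9][c:5](C(F)(F)F)[cH:4][cH:3]1.c1coc([C:6]#[CH:2])c1>>O=C1O[C@H:9]2[C:5](C(F)(F)F)=[CH:4][C@@H:3]1[C:6](c1ccco1)=[CH:2]2`. As drawn, from left to right, this step is a Diels-Alder reaction of a 2-pyrone with an alkyne. The pyrone `O=c1[cH:3][cH:4][c:5](C(F)(F)F)[cH:9]o1` is a six-membered ring of five carbons and one oxygen. From the carbonyl carbon the ring runs through C3, C4, C5 and C9 to the ring oxygen, so C3 is attached to the carbonyl carbon and C9 to the ring oxygen. C3, C4 and C9 each bear a hydrogen, and C5 bears the trifluoromethyl group. The partner `[CH:2]#[C:6]c1ccco1` is a terminal alkyne. Its C6 carries a furan ring, joined through the ring carbon next to the furan oxygen, and its C2 carries a hydrogen. The labels pair the atoms in one specific way: C6, the substituted alkyne carbon, bonds to C3, the neighbour of the carbonyl carbon, and C2, the terminal alkyne carbon, bonds to C9, the neighbour of the ring oxygen. C4-C5 rises to a double bond. C3-C4 drops to a single bond, and C5-C9 drops to a single bond. C6-C2 changes from a triple bond to a double bond. No bond has to be broken outright. A six-membered carbocycle is new in the product. C3 and C9 are now bridgeheads, each with one hydrogen, linked by three bridges: the C4-C5 double bond with the trifluoromethyl group on C5, the C6-C2 double bond with the furan ring on C6, and the ester link. Both barriers are electronic energies in the gas phase, counted from the separated molecules, on geometries from B3LYP-D3(BJ)/def2-SVP. The barrier of this step: 22.5 kcal/mol at M06-2X/def2-TZVP; 23.7 kcal/mol at ωB97M-V/def2-TZVP; the move, +1.2 kcal/mol. Of its class 30 steps are computed alike: for them that move has a median of -0.6 kcal/mol, and eight of ten lie between -1.0 kcal/mol and -0.2 kcal/mol: this step lies over the upper end of that span. Add the class's median to a barrier at M06-2X/def2-TZVP: in eight of ten or more of these steps the sum lay within 0.4 kcal/mol of the barrier at ωB97M-V/def2-TZVP; on a next step of the class allow for as much. For this step the sum did not come within the allowance: 21.9 kcal/mol, 1.8 kcal/mol from its barrier at ωB97M-V/def2-TZVP; with nothing added the two barriers lie 1.2 kcal/mol apart; this step is one of the 30 steps counted.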